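Which bonds change in the step `CC(C)(C)/[N:1]=[C:4](\C)[N-:5][N+:6]#[C:7]C>>CC(C)(C)[n:1]1[c:7](C)[n:6][n:5][c:4]1C`, and how do its two sides stand to each other in the calculation?

At N1 sits a tert-butyl group, at C7 sits a methyl group, and C4, the carbon bonded to N1, bears a second methyl group. None of the atoms N1, C4, N5, N6 and C7 bears a hydrogen. As drawn, from left to right, this step is a ring closure of an N-imidoyl nitrile imine to a 4H-1,2,4-triazole.

One molecule stands on each side, with the same atoms on both. The reactant is an open chain whose backbone runs N1, C4, N5, N6, C7, with a formal negative charge on N5 and a formal positive charge on N6. N1 is its imine nitrogen, double-bonded to C4, and C7 is the carbon end of the nitrile imine unit, triple-bonded to N6. The product is a five-membered ring of N1, C7, N6, N5 and C4 with no formal charges.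

One bond forms, C7-N1, which joins the two ends of the backbone and closes the ring, and no bond breaks. In a drawing of the ring with localised double bonds, C7-N6 is a double bond in place of the triple bond. N5-C4 rises to a double bond, and C4-N1 drops to a single bond. N1 now carries the tert-butyl group as a ring atom, with C7 as its new neighbour.

Both reaction energies are differences between the reactant and the product, each at its lowest located minimum, product side less reactant side; the class is one in which one molecule becomes another; energies, geometries and harmonic frequencies alike come from B3LYP-D3(BJ)/def2-SVP, gas phase. This step's reaction energy: -53.3 kcal/mol in electronic energy, -49.7 kcal/mol with zero-point energy; the correction is +3.6 kcal/mol. The correction is a change in zero-point energy, the energy that every vibration keeps even at absolute zero: no molecule is gained or lost here, so the correction reflects stiffer or softer vibrations, not more or fewer of them. Leaving the class aside and counting all 14,077 computed steps in which one molecule becomes another, none larger than 26 non-hydrogen atoms, 0.0 kcal/mol is the median correction, and from -0.9 kcal/mol to +1.8 kcal/mol lie four in five; for any such step of a class not counted here the electronic reaction energy stands as the estimate; margin 1.8 kcal/mol. Among 33 counted steps of this class the median correction is +2.3 kcal/mol; +2.1 kcal/mol to +2.9 kcal/mol holds four in five; the step told here stands over that range. For a further step of the class: add 2.3 kcal/mol to its electronic reaction energy to obtain the one with zero-point energy; margin 0.6 kcal/mol, that range's farthest reach from its median; what the margin covers is the correction's spread, not the error of a reaction energy. This step by the coarser rule: -53.3 kcal/mol unchanged, against -49.7 kcal/mol from the calculation, a gap of 3.6 kcal/mol, outside that rule's margin of 1.8 kcal/mol. With the class known, -53.3 kcal/mol plus 2.3 kcal/mol comes to -51.0 kcal/mol, which leaves 1.3 kcal/mol to the computed -49.7 kcal/mol, outside the class's margin of 0.6 kcal/mol; the nearer estimate is the class's.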